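The structures as drawn, `O=[C:9]=[CH:3]/[CH:8]=[C:5](/c1ccccn1)[CH:1]=[CH2:6]>>O=[C:9]1[CH2:6][CH:1]=[C:5](c2ccccn2)[CH:8]=[CH:3]1`, place an oxygen on C9 and a pyridine ring on C5, and C5 is joined to C1, the neighbour of the terminal carbon C6. As drawn, from left to right, this step is a six-electron ring closure of a dienylketene to a cyclohexa-2,4-dienone. On the left stands `O=[C:9]=[CH:3]/[CH:8]=[C:5](/c1ccccn1)[CH:1]=[CH2:6]`, an open chain of six carbons that ends on one side in the ketene unit and on the other in a terminal methylene. On the right stands `O=[C:9]1[CH2:6][CH:1]=[C:5](c2ccccn2)[CH:8]=[CH:3]1`, a six-membered carbon ring that carries a ketone and a pyridine substituent. In the open chain, C9 is the central carbon of the ketene unit: it has no hydrogen and is doubly bonded to the oxygen and to C3. C3 carries one hydrogen. C6 carries two hydrogens and is doubly bonded to C1, which carries one. The new bond is C9-C6, and it closes the ring. No sigma bond breaks. C9-C3 drops to a single bond, C8-C5 drops to a single bond, and C1-C6 drops to a single bond. C3-C8 rises to a double bond, and C5-C1 rises to a double bond. On the product side, C9 is a ketone carbon bonded to C3 and C6, and C6 is a methylene group between C9 and C1. The comparison is of electronic energies in the gas phase; a reaction energy is the difference between the minima at the two ends of the path; one set of geometries, optimised at B3LYP-D3(BJ)/def2-SVP, serves both levels. This step's reaction energy reads -26.3 kcal/mol at M06-2X/def2-TZVP and -28.4 kcal/mol at ωB97M-V/def2-TZVP: the reaction energy shifts by -2.1 kcal/mol. Among the 67 steps counted for this class, the same change of level shifts the reaction energy by -2.0 kcal/mol in the median, by -2.4 kcal/mol to -1.8 kcal/mol in eight of ten; this step is among those counted and lies inside that span. As to a further step of the class, take 2.0 kcal/mol off its reaction energy at M06-2X/def2-TZVP to estimate the one at ωB97M-V/def2-TZVP, allowing 0.4 kcal/mol (how far that span reaches from its median); that margin is on the change of level alone. For this step the rule yields -26.3 kcal/mol less 2.0 kcal/mol, that is -28.3 kcal/mol, where ωB97M-V/def2-TZVP gives -28.4 kcal/mol; the difference, 0.1 kcal/mol, is inside the margin.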